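The 3,5-difluorophenyl member: `C[C:3]1(C)[CH:2]=[C:6](c2cc(F)cc(F)c2)[CH:1]=[CH:5][S:8]1>>C[C:3](C)=[CH:2]/[C:6](c1cc(F)cc(F)c1)=[CH:1]\[CH:5]=[S:8]`. The 4-pyridyl member: `C[C:3]1(C)[CH:2]=[C:6](c2ccncc2)[CH:1]=[CH:5][S:8]1>>C[C:3](C)=[CH:2]/[C:6](c1ccncc1)=[CH:1]\[CH:5]=[S:8]`.

The pair shown is made of two reactions of a single class: from left to right as drawn, a six-electron ring opening of a 2H-thiopyran, in which the bond from sulfur to the saturated ring carbon breaks, to an open-chain thiocarbonyl compound with a cis middle double bond each time.

The 3,5-difluorophenyl member and the 4-pyridyl member share one reacting framework and one set of bond changes. Each left-hand side is a ring of six atoms, one sulfur and five carbons. In that ring, S8 is joined to C3, which carries two methyl groups; C3 is joined to C2, C2 to C6 by a double bond, C6 to C1, C1 to C5 by a double bond, and C5 to S8. Each right-hand side is an open chain of the same atoms, with C3 and its two methyl groups at one end and S8 at the other. S8-C3 breaks. S8-C5 rises to a double bond, C3-C2 rises to a double bond and C6-C1 rises to a double bond. C2-C6 drops to a single bond, and C1-C5 drops to a single bond.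

The one group that is changed stands on C6: a 3,5-difluorophenyl group in the 3,5-difluorophenyl member and a 4-pyridyl group in the 4-pyridyl member. On the left-hand side it sits on a ring atom, at the C6 end of the double bond C2-C6. On the right-hand side it sits on a chain atom, at the C6 end of the double bond C6-C1. The group is thus attached to an atom whose bonds change. That atom lies two bonds from C3 and three bonds from S8, the two ends of the bond that breaks.

Only the medium changes; the reaction energies stay electronic and at B3LYP-D3(BJ)/def2-SVP; the same structures, those optimised in the gas phase, are used in both media; which member has the lower, that is the more negative, reaction energy is said only for differences above 1.0 kcal/mol; one definition serves both members: right-hand side less left-hand side, taken between the reactant and the product, each at its lowest located minimum.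

The 3,5-difluorophenyl member's reaction energy in the gas phase amounts to 13.2 kcal/mol, the 4-pyridyl member's to 15.3 kcal/mol, so that the 3,5-difluorophenyl member lies 2.1 kcal/mol lower.

In a conductor-like polarizable continuum model of acetonitrile the 3,5-difluorophenyl member shows a reaction energy of 11.7 kcal/mol, the 4-pyridyl member one of 14.4 kcal/mol; the two differ by 2.7 kcal/mol, with the 3,5-difluorophenyl member the lower.

On paper, the 4-pyridyl member's reaction forwards and the 3,5-difluorophenyl member's backwards add up to an exchange, whose energy is the 4-pyridyl member's reaction energy less the 3,5-difluorophenyl member's.

From the gas phase to the conductor-like model of acetonitrile, -1.5 kcal/mol is the shift of the 3,5-difluorophenyl member's reaction energy and -0.9 kcal/mol that of the 4-pyridyl member's; the difference between the two changes by 0.6 kcal/mol, from +2.1 kcal/mol to +2.7 kcal/mol.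

For this class the count runs over 222 pairs, which draw on 205 reactions: by size, reaction energies shift by 1.5 kcal/mol in the median and differences change by 0.6 kcal/mol; eight in ten differences change by no more than 1.3 kcal/mol; 181 pairs can be ranked in the gas phase, and in the conductor-like model of acetonitrile the ranking is unchanged in 173, reversed in none and lost, as too close, in 8; this pair is part of that count.

In the case of one more pair from this class, no correction is applied: the difference in the gas phase is taken over in the conductor-like model of acetonitrile, and eight times out of ten that misses by 1.3 kcal/mol or less; the lower member stays the lower in 173 of 181 pairs that can be ranked; for a single reaction energy the median shift is 1.5 kcal/mol, two times the difference's 0.6 kcal/mol or more; agreement between the two settings is counted; the accuracy of the continuum model is a separate matter.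

Carried over unchanged, this pair's difference would be off by 0.6 kcal/mol, within the 1.3 kcal/mol allowed; the 3,5-difluorophenyl member stays the lower member, in the gas phase and in the conductor-like model of acetonitrile.

How often such an estimate holds was counted on some computed cases of the class; for further cases it may hold less often.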